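The bonds to be made and broken are named by the labelled atoms of this reaction: `O=c1o[cH:2][cH:4][cH:5][c:1]1F.OC[C:8]#[CH:6]>>O=C1O[C@H:2]2[CH:4]=[CH:5][C@:1]1(F)[C:8](CO)=[CH:6]2`. As drawn, from left to right, this step is a Diels-Alder reaction of a 2-pyrone with an alkyne. On the left stands the pyrone `O=c1o[cH:2][cH:4][cH:5][c:1]1F`, a six-membered ring of five carbons and one oxygen, with a carbonyl group on the carbon beside that oxygen. Its partner is `[CH:6]#[C:8]CO`, propargyl alcohol, a terminal alkyne with a hydroxymethyl group. On the right stands one bicyclic molecule, `O=C1O[C@H:2]2[CH:4]=[CH:5][C@:1]1(F)[C:8](CO)=[CH:6]2`, in which C1 and C2 are the bridgeheads, joined by three bridges of two atoms each: C4 and C5, C8 and C6, and the carbonyl carbon and ring oxygen. Two bonds form, C1-C8 and C2-C6. The pyrone is drawn with double bonds between C1 and C5 and between C4 and C2. C1-C5 drops to a single bond, and C4-C2 drops to a single bond. C5-C4 rises to a double bond. C8-C6, a triple bond in the alkyne, is a double bond in the bicycle. The fluorine stands on C1, and the hydroxymethyl group stands on C8, so the two substituted carbons become neighbours. C2 bears a hydrogen and the ring oxygen, and C6 bears a hydrogen. The product is drawn with a defined configuration at C1 and C2. Throughout this class two molecules become one; geometries, harmonic frequencies and energies are all computed at B3LYP-D3(BJ)/def2-SVP in the gas phase; the two reaction energies told here are taken between the separate, relaxed molecules of the two sides, as the product side's energy less the reactant side's. This step has an electronic reaction energy of -41.1 kcal/mol; with zero-point energy it stands at -36.9 kcal/mol: a correction of +4.2 kcal/mol. Every vibration keeps some energy even at absolute zero, its zero-point energy; two molecules end as one, so free motion has turned into further vibrations, and the product side holds more zero-point energy. Leaving the class aside and counting all 22,029 computed steps in which two molecules become one, none larger than 28 non-hydrogen atoms, the corrections have their median at +4.5 kcal/mol; +3.4 kcal/mol to +5.6 kcal/mol holds four in five; for a step whose class is not counted, that gives: electronic reaction energy plus 4.5 kcal/mol, margin 1.1 kcal/mol. That margin comes from the classes counted, most of them cycloadditions, and holds less often outside them. Among 389 counted steps of this class the median correction is +4.1 kcal/mol; +3.7 kcal/mol to +4.6 kcal/mol holds four in five; the step told here stands inside that range. The class's rule gives a further step's reaction energy with zero-point energy as its electronic reaction energy plus 4.1 kcal/mol, give or take 0.5 kcal/mol (how far that range reaches from its median); both margins are on the correction between the two kinds of energy, neither on the level's own error. For this step the coarser estimate is -36.6 kcal/mol, the computed value -36.9 kcal/mol: 0.3 kcal/mol away, inside the coarser rule's margin of 1.1 kcal/mol. By the class's rule the estimate is -41.1 kcal/mol plus 4.1 kcal/mol, or -37.0 kcal/mol: a gap of 0.1 kcal/mol to the computed -36.9 kcal/mol, inside that rule's margin of 0.5 kcal/mol; here the class's rule comes nearer.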